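The drawn structures come first: `Clc1cccc(CCOc2cccc3c2CC[C@H]3NC[C:3]#[CH:8])c1.COc1ccc([N:1]=[N+:9]=[N-:2])cc1>>COc1ccc(-[n:1]2[c:3](CN[C@@H]3CCc4c(OCCc5cccc(Cl)c5)cccc43)[cH:8][n:2][n:9]2)cc1`. The substrate holds a triple bond between C3 and C8. C8 is the terminal carbon and bears a hydrogen, while C3 bears the methylene group joined to the amine nitrogen. In the anisyl azide the chain of nitrogens runs N1, N9, N2, with N1 on the aryl ring and N2 at the far end.

Which atoms end up joined? In the product, C8-N2 and C3-N1 are new bonds, and C3, C8, N2, N9 and N1 make up one ring, with the aryl group on N1 next to the substituted carbon C3.

The reaction is a cycloaddition of an azide to a terminal alkyne that gives the 1,5-triazole.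

How high should the barrier be? The forecaster was given the structures, the changing bonds, the method and the questions, but no number. The forecaster judged that the alkyne should be only weakly activated by its aminomethyl group. It reasoned that the methoxyphenyl group should do little to the frontier orbital gap. The forecaster concluded that the barrier should resemble that of simple alkyl or aryl azides with terminal alkynes. It expected the cost to come mainly from bending the azide and the alkyne. It also expected the barrier to include the loss of some contact between the partners.

How long should the forming bonds be at the saddle point? The forecaster expected them to differ. It reasoned that the substituents on C3 and N1 should hold that bond back. It also reasoned that the terminal carbon C8 should approach the exposed nitrogen N2 more closely.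

Now for the calculation. Both geometries and energies were produced by OrbMol v2 (a neural network potential). The potential mimics ωB97M-V/def2-TZVPD. Energies and geometries both carry a correction from a small network taught on related steps at the potential's target DFT level. Barriers are counted from the two partners' complex, as gas-phase electronic energy.

How high is the barrier? The calculation arrives at a 24.3 kcal/mol barrier. The blind guess of 22.0 kcal/mol for the barrier proved 2.3 kcal/mol too low. Just one starting conformer and arrangement of the partners was followed.

What does the step as a whole release or cost? Reactants and product stand apart by an energy change of -68.0 kcal/mol, between the two end minima.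

What do the bonds look like at the transition state? GFN2-xTB supplied charges and Wiberg bond orders. The two forming bonds show a C8-N2 bond order of 0.29 at the saddle and a C3-N1 bond order of 0.22. The alkyne unit carries a C8-C3 bond order of 2.59, and the azide unit has an N1-N9 bond order of 1.45 and an N9-N2 bond order of 2.05.

And the distances? The product shows C8-N2 at 1.36 Å at the path's end and C3-N1 measuring 1.36 Å at the end of the path.

The optimised saddle point, taken at the terminal carbon, has C8-N2 of length 2.11 Å in the transition state. The forecast of 2.05 Å for C8-N2 ended up 0.06 Å too short. At the substituted carbon the same structure has a C3-N1 distance of 2.17 Å at the transition state. The forecast of 2.25 Å for C3-N1 ended up 0.08 Å too long.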